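Let us put the two partners on the board and read them before we draw a single arrow. Here is the one with the charged nitrogen, `C/[N+:3]([CH2-:4])=[CH:9]/c1ccc(F)cc1`. N3 carries a methyl group and a formal positive charge. On one side of it sits C4, a methylene end with a formal negative charge. On the other side sits C9, joined to N3 by a double bond and bearing a hydrogen and a phenyl ring with fluorine at the para position. Now the other partner, `FC(F)[C:2]#[CH:1]`. Its triple bond runs between C1 and C2. C1 carries a hydrogen, and C2 carries the difluoromethyl group.

We have two different ends on one molecule and two different carbons on the other, so two pairings are open. One of them is the substituted carbon at substituted carbon path, drawn as `C/[N+:3]([CH2-:4])=[CH:9]/c1ccc(F)cc1.FC(F)[C:2]#[CH:1]>>C[N:3]1[CH2:4][CH:1]=[C:2](C(F)F)[C@H:9]1c1ccc(F)cc1`. Here C9-C2 forms and C4-C1 forms. Its rival, the substituted carbon at unsubstituted carbon path, crosses the pairing, drawn as `C/[N+:3]([CH2-:4])=[CH:9]/c1ccc(F)cc1.FC(F)[C:2]#[CH:1]>>C[N:3]1[CH2:4][C:2](C(F)F)=[CH:1][C@@H:9]1c1ccc(F)cc1`. There C9-C1 forms and C4-C2 forms. Each product has a five-membered ring holding N3, C4, C9, C1 and C2, with a double bond between C1 and C2. The difluoromethyl group stands beside C9 in one product and beside C4 in the other. On both paths C9-N3 drops to a single bond.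

Which pairing should have the lower barrier? The forecaster reasoned that the aryl ring would draw negative charge away from C9 and leave C4 as the stronger nucleophilic end. It reasoned that the difluoromethyl group would polarise the triple bond and make C1 the more electrophilic carbon. The forecaster judged that the best match would pair C4 with C1 and C9 with C2. It argued that the rival path would put the stronger nucleophilic end on the less electrophilic carbon and that its barrier would be raised. The forecaster expected that the substituted carbon at substituted carbon path would have the lower barrier.

The level is ωB97M-V/def2-TZVP//B3LYP-D3(BJ)/def2-SVP in the gas phase, the energies are given in electronic energy and a barrier is counted from the separated molecules, unless something else is named. The blind forecast that the substituted carbon at substituted carbon path would have the lower barrier does not hold: the barrier in electronic energy above the separated molecules at ωB97M-V/def2-TZVP//B3LYP-D3(BJ)/def2-SVP in the gas phase on the substituted carbon at substituted carbon path, -3.5 kcal/mol, and that on the substituted carbon at unsubstituted carbon path, -2.9 kcal/mol, are about the same.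

Now we walk up to the saddle points themselves. On each path the reacting atoms form a ring of five atoms at the transition state, and we ask how far each new bond has come. Bond orders are Wiberg bond orders in the IAO basis and charges are IAO charges, at B3LYP-D3(BJ)/def2-SVP. We begin with the pairing of C9 and C2. C9-C2 has made 14% of its change in bond order at the transition state of the substituted carbon at substituted carbon path, and C4-C1 has made 19% of its change in bond order. Now the crossed pairing. C9-C1 has made 18% of its change in bond order at the transition state of the substituted carbon at unsubstituted carbon path, and C4-C2 has made 18% of its change in bond order. At the transition state of the substituted carbon at unsubstituted carbon path, C4-C2 and C9-C1 are about equally far along. Read along the reaction coordinate, the transition state is early in both paths.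

Let us set the two saddle points side by side on the board. In energy, the barrier in electronic energy above the separated molecules at ωB97M-V/def2-TZVP//B3LYP-D3(BJ)/def2-SVP in the gas phase of the substituted carbon at unsubstituted carbon path and that of the substituted carbon at substituted carbon path lie 0.6 kcal/mol apart, which counts as about the same. The substituted carbon at substituted carbon path and the substituted carbon at unsubstituted carbon path lie too close to name a winner.

What do the atoms of the charged partner carry at these saddle points? The two paths are about the same in the charge on C9 and the charge on C4, all at the transition state. The charges worth writing down stand on the two carbons of the former triple bond. The substituted carbon at substituted carbon path shows -0.12 e on C2 at the transition state of the substituted carbon at substituted carbon path and -0.20 e on C1. The rival path shows -0.20 e on C1 at the transition state of the substituted carbon at unsubstituted carbon path and -0.11 e on C2.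

Now the two products. Between them, the reaction energy in electronic energy between the separate, relaxed molecules of the two sides at ωB97M-V/def2-TZVP//B3LYP-D3(BJ)/def2-SVP in the gas phase on the substituted carbon at substituted carbon path, -92.8 kcal/mol, and that on the substituted carbon at unsubstituted carbon path, -92.0 kcal/mol, are about the same. One line remains for the board, the barriers once more. The barrier in electronic energy above the separated molecules at B3LYP-D3(BJ)/def2-SVP in the gas phase on the substituted carbon at substituted carbon path, -6.4 kcal/mol, is lower than that on the substituted carbon at unsubstituted carbon path, -4.9 kcal/mol.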